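`CO[C@@H:4]1[C:9](=O)[CH:2]=[C:3]1F`

Start with the four-membered ring of the reactant and what hangs on it. C4 carries a methoxy group and one hydrogen. On one side of C4 stands C9, the carbonyl carbon of the ring, and on the other side stands C3, which carries the fluorine. C3 is double-bonded to C2, and C2 has one hydrogen and a single bond to C9. The starting material is a cyclobutenone, with the methoxy group on the carbon beside the carbonyl and the fluorine on the alkene carbon bonded to that same methoxy-bearing carbon.

The reaction as drawn is `CO[C@@H:4]1[C:9](=O)[CH:2]=[C:3]1F>>CO/[CH:4]=[C:3](\F)[CH:2]=[C:9]=O`.

Set the two sides next to each other and follow the atoms. The product has no ring: it is an open chain that runs from C4 through C3 and C2 to C9, and the oxygen of the carbonyl group stays on C9. The one bond that breaks is C9-C4, the ring bond between the carbonyl carbon and the carbon with the methoxy group. No bond forms between atoms that were apart in the reactant. C3-C4 rises to a double bond. C2-C3 drops to a single bond. C9-C2 rises to a double bond, and C9 then has double bonds to C2 and to oxygen, the arrangement of a ketene. The fluorine stays on C3 and the methoxy group stays on C4. C4 has four different groups in the reactant and is a stereocentre as drawn; in the product it is an alkene carbon with one hydrogen. Every ring carbon has a bond that changes. One molecule gives one isomer, with nothing added and nothing lost. What a chemist wants to know about this ring opening is the height of its barrier.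

No structure was relaxed in a solvent: each number there rests on single points at the gas-phase geometries and is set against the gas phase; energies are electronic, at B3LYP-D3(BJ)/def2-SVP, the barrier counted from the minimum at the reactant end of the path; 0.5 kcal/mol or less counts as about the same. This ring opening has, in the calculation, a barrier of 18.4 kcal/mol in the gas phase. In the conductor-like model acetonitrile raises the barrier by 1.4 kcal/mol and toluene raises it by 0.8 kcal/mol. In SMD acetonitrile raises the barrier by 1.9 kcal/mol and toluene raises it by 1.2 kcal/mol. Which of the two continuum models is used, the conductor-like one or SMD, moves the barrier by no more than 0.5 kcal/mol for either solvent. Charges are IAO charges. As drawn, the labelled atoms are the four ring carbons C2, C3, C4 and C9: C9-C4 breaks, C9-C2 rises to a double bond, C3-C4 rises to a double bond and C2-C3 drops to a single bond. The labelled atoms bear about as much charge, whatever its sign, at the transition state as at the reactant end of the path. Take 100 steps computed alike whose labelled atoms bear about as much charge, signs aside, at the transition state: acetonitrile in the conductor-like model lowers the barrier in 48 of them, leaves it about the same in 35 and raises it in 17; this step is among the 17 with the higher barrier; in SMD acetonitrile raises this step's barrier.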